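In `N[CH2:1]CC[CH:3]=[O:6]` an amino group sits on C1, a methylene carbon, and C3 is the aldehyde carbon, double-bonded to O6 and carrying one hydrogen of its own. The step as drawn is `N[CH2:1]CC[CH:3]=[O:6]>>N[CH:1]1CC[CH:3]1[OH:6]`. Steps of two public data sets, computed anew, with the same pattern of forming, breaking and order-changing bonds between the same elements make up its class. C1 carries two hydrogens, and one of them is H1, the hydrogen that changes place. Two other methylene groups link C1 to C3 in an unbranched chain, and neither of them takes part in any bond change. The open chain has no ring, both sides of the arrow are neutral, and there is one molecule on the left and one on the right, with no other reagent drawn. The atoms are the same on both sides, so this is an isomerisation. C1-H1 breaks, and H1 leaves the carbon that holds the amino group. The new O6-H1 bond forms at the aldehyde oxygen. C1-C3 forms between the carbon bearing the amino group and the aldehyde carbon. C3-O6 drops to a single bond. The amino group stays on C1 throughout, with its own hydrogens untouched, and the hydrogen on C3 stays where it is. The product `N[CH:1]1CC[CH:3]1[OH:6]` is a cyclobutane: the new bond closes a ring of four carbons. C1 now bears the amino group and one hydrogen, C3 a hydroxyl group and one hydrogen, and the two sit side by side in the ring. At the saddle point C1, C3, O6 and H1 form a ring of four atoms. Electronic energies in the gas phase, barriers from the minimum at the reactant end of the path; both levels on geometries from B3LYP-D3(BJ)/def2-SVP. 87.4 kcal/mol at B3LYP/def2-SVP, 87.2 kcal/mol at B3LYP-D3(BJ)/def2-SVP: this step's barrier moves by -0.2 kcal/mol between the two. Its class, 95 steps computed alike, has a median of -0.5 kcal/mol for that change, with eight of ten from -1.4 kcal/mol to 0.0 kcal/mol: this step lies inside that span. Between B3LYP/def2-SVP and B3LYP-D3(BJ)/def2-SVP the class's median move is small, -0.5 kcal/mol: on a next step of this class computed alike it is the allowance that counts: 0.9 kcal/mol around the barrier at B3LYP/def2-SVP with the median added, as in eight of ten or more of these steps. This step's own sum, 86.9 kcal/mol, misses its barrier at B3LYP-D3(BJ)/def2-SVP by 0.3 kcal/mol: within the allowance; with nothing added the two barriers lie 0.2 kcal/mol apart; this step is itself among the 95 steps counted.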